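The starting material `CC(=O)OC[C:9]1=[N:3][C@H:5](C)[CH2:2]1` is a four-membered ring holding one nitrogen, with a carbon-nitrogen double bond inside the ring. C9, the carbon of that double bond, carries a methylene group that leads to an acetate ester. C5, joined to N3 by a single bond, carries a methyl group and one hydrogen and is a stereocentre. C2 is a plain ring methylene, bonded to both C9 and C5. The methyl group therefore sits directly on one end of the bond that is to open, and the ester-bearing side chain sits on the ring carbon next to the other end.

The step as drawn is `CC(=O)OC[C:9]1=[N:3][C@H:5](C)[CH2:2]1>>CC(=O)OC[C:9](/[N:3]=[CH:5]\C)=[CH2:2]`. As drawn, from left to right, this step is a four-electron ring opening of a 1-azetine. Comparing the two sides, C2-C5 breaks and the ring is gone. C2-C9 rises to a double bond, N3-C5 rises to a double bond, and C9-N3 drops to a single bond. The product is an open chain in which C2, C9, N3 and C5 carry alternating double and single bonds, with the methyl group on C5 and the ester-bearing methylene on C9.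

Several questions are open at this stage. How far has the opening bond stretched at the transition state? How much of its bond order remains there, and how far have the three neighbouring bonds moved toward their product values? Does charge gather on either end of the opening bond? How high is the barrier, and where does the step end?

The bond orders are of Wiberg's kind, in the IAO basis and the charges are IAO charges, at B3LYP-D3(BJ)/def2-SVP. The calculation has C2-C5 measuring 1.56 Å at the reactant end of the path and C2-C5 measuring 2.16 Å at the transition state. The opening bond shows a C2-C5 bond order of 0.54, and C2-C5 stands at 46% of its change in bond order. The three neighbouring bonds carry a C2-C9 bond order of 1.33, an N3-C5 bond order of 1.34 and a C9-N3 bond order of 1.54. On the methylene side of the opening bond stand C2 with a charge of -0.30 e at the reactant end of the path and C2 with a charge of -0.38 e at the transition state. The methyl-bearing side has C5 with a charge of 0.03 e at the reactant end of the path and C5 with a charge of 0.09 e at the transition state. The transition state is central, and the path runs in one stage.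

The energies come next. Unless something else is named, barriers are counted from the minimum at the reactant end of the path and given in electronic energy, in the gas phase, at PBE0-D3(BJ)/def2-TZVP//B3LYP-D3(BJ)/def2-SVP. The ring opening faces a barrier of 39.2 kcal/mol in electronic energy above the minimum at the reactant end of the path at PBE0-D3(BJ)/def2-TZVP//B3LYP-D3(BJ)/def2-SVP in the gas phase. The step closes with a reaction energy of -0.8 kcal/mol in electronic energy between the minima at the two ends of the path at PBE0-D3(BJ)/def2-TZVP//B3LYP-D3(BJ)/def2-SVP in the gas phase.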